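The bonds to make and break, read off the drawn reaction `O=[C:4]([CH:1]=[N+:6]=[N-:7])[CH2:8]CC(F)(F)F>>[N:7]#[N:6].O=[C:4]=[CH:1][CH2:8]CC(F)(F)F`: C8-C1 forms, C8-C4 breaks and C1-N6 breaks. The step drawn here, read from left to right, is a Wolff rearrangement.

Left side, for my own later use. There is one reactant, a diazo ketone with five carbons. Its carbonyl carbon is C4, which carries the oxygen through a double bond and has two carbon neighbours, C1 on one side and C8 on the other. C1 is the diazo carbon: it carries one hydrogen and is double-bonded to N6, and N6 is double-bonded to N7. As drawn, N6 has the formal plus charge and N7 the formal minus charge, and the molecule as a whole is neutral. C8 is a methylene carbon with two hydrogens. Beyond C8 stands a second methylene, unlabelled, and that carbon carries the trifluoromethyl group, with its three fluorines at the end of the chain.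

Right side: two neutral molecules. N6 and N7 leave as dinitrogen, drawn with a triple bond. The other product is a ketene that keeps all five carbons. Its oxygen is still on C4, C4 is double-bonded to C1, and C1 keeps its hydrogen and is now bonded to C8.

Bookkeeping for the step: one bond forms and two break. Two further bonds change as drawn: C4-C1 rises to a double bond, and N6-N7 goes from double to triple. The chain attached through C8 changes partner, from C4 to C1, and no bond beyond C8 is touched. The trifluoromethyl group therefore lies outside the labelled atoms, with its carbon joined to the methylene next to C8. At the reacting atoms themselves, the groups are plain: the carbonyl oxygen on C4, one hydrogen on C1, two hydrogens on C8, and the two nitrogens on C1 until C1-N6 breaks.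

Energies are electronic, at B3LYP-D3(BJ)/def2-SVP in the gas phase, counted from the minimum at the reactant end of the path; how far a bond has come means the share made of its change in Wiberg bond order between the path's two ends. 44.9 kcal/mol up to the saddle point, -21.9 kcal/mol from end to end of the path. At the saddle point C8-C1 measures 2.21 Å (bond order 0.19), C8-C4 measures 1.60 Å (bond order 0.79) and C1-N6 measures 2.21 Å (bond order 0.21). The 90 steps of its class, computed alike, have a median of 40% for how far the three forming and breaking bonds have come at the saddle point, and eight of ten lie between 39% and 41%; here it is 41% on the mean: this step lies at the upper edge of that span, within a point of its end. Cut in two at their median reaction energy, -23.2 kcal/mol, these steps stand so: the more downhill half has its saddle points at a median of 40%, the other half at 40%: within a point of each other: in this class the two halves do not part; this step is of the less downhill half. Three classes computed alike, in the order of their median reaction energies, each with that median and with the median of how far the bonds have come at its saddle points: a diimide reduction of an alkyne, 67 steps: -89.5 kcal/mol, 15%; this step's class, 90 steps: -23.2 kcal/mol, 40%; a 1,5-shift of an acyl group between the two oxygens of an enol ester of a 1,3-dicarbonyl compound, 73 steps: +0.3 kcal/mol, 50%. Eight of ten or more of the steps of this step's class keep within one point of its median; allow for as much on a next step of the class. On the same geometries the more reliable ωB97M-V/def2-TZVP gives this step a barrier of 34.8 kcal/mol and a reaction energy of -32.1 kcal/mol. At ωB97M-V/def2-TZVP the median reaction energy for this step's class would be about -33 kcal/mol in place of -23.2 kcal/mol.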